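I start with what the forecaster could see. It had the two drawn structures, the list of bonds that change, the method and the medium. It had no energy, no length, no bond order from the calculation. I put myself in the same place and read the drawing.

The reactant is `C=[C:5]([CH:4]=O)/[C:8](C)=[N:9]\N`. C5 carries a methylene group, the formyl carbon C4 and the carbon C8. C8 carries a methyl group and is doubly bonded to N9. N9 carries an amino group. The product is `C=[C:5]=[C:8](C)[N:9](N)[CH:4]=O`. There the formyl group sits on N9, and C5 is the middle carbon of an allene. I write down what must happen. C5-C4 breaks. C4-N9 forms. C8-N9 drops to a single bond. C8-C5 rises to a double bond. The formyl group moves as a whole from carbon to nitrogen. The reacting atoms C4, C5, C8 and N9 make a ring of four atoms at the transition state.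

Now the forecaster's line of thought. The forecaster reasoned that the lone pair on N9 could attack the carbonyl carbon C4 as a nucleophile. It reasoned that the amino group on N9 would help this attack, and that this would keep the climb from being prohibitive. The forecaster argued that the reactant would give up its conjugation for an allene. It expected the new amide-like bond to pay back only part of that loss. The forecaster concluded that a migration through a tight ring of four atoms should still cost a good deal of energy. For the geometry, the forecaster pictured C4 bridging between C5 and N9. It expected both partial bonds to be long and of like extent. The forecaster thought the bond to nitrogen would be the shorter of the two, because it judged nitrogen the smaller atom and the attack already developed. From this balance it expected a saddle point lying between the two ends of the path.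

I turn to the calculation, geometry first. The bond that goes is C5-C4. The optimised structures show C5-C4 measuring 1.49 Å at the reactant end of the path and C5-C4 measuring 2.22 Å at the transition state. On that distance, the forecast of 2.00 Å for C5-C4 is 0.22 Å shorter than the calculated value. Next the bond that comes. The computed geometries have C4-N9 measuring 2.09 Å and C4-N9 measuring 1.38 Å at the product end of the path. The blind forecast of 1.90 Å for C4-N9 at the transition state is 0.19 Å shorter than the calculated value.

How far has each bond come at the saddle point? A word on the measure is needed here: the charges are IAO charges and the bond orders are of Wiberg's kind, in the IAO basis, at B3LYP-D3(BJ)/def2-SVP. In the calculation, C5-C4 stands at 75% of its change in bond order at the transition state, and C4-N9 stands at 23% of its change in bond order. I also note the mean: on average the two forming and breaking bonds stand at 49% of their change in bond order. As to where the saddle point lies on the path, the blind forecast that the transition state would be central holds: the saddle point is central.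

I keep the two flanking bonds in view as well. The saddle point has C8-C5 with a bond order of 1.25 at the transition state and C8-N9 with a bond order of 1.17.

The energy is what remains. The convention comes before the number: barriers are counted from the minimum at the reactant end of the path; unless something else is named they are given in electronic energy, in the gas phase, at ωB97M-V/def2-TZVP//B3LYP-D3(BJ)/def2-SVP. Between the ends of the path the computation gives a 14.7 kcal/mol reaction energy in electronic energy between the minima at the two ends of the path at ωB97M-V/def2-TZVP//B3LYP-D3(BJ)/def2-SVP in the gas phase. For the climb to the saddle point the calculation finds a barrier in electronic energy above the minimum at the reactant end of the path at ωB97M-V/def2-TZVP//B3LYP-D3(BJ)/def2-SVP in the gas phase that comes to 75.3 kcal/mol. Set against this number, the blind forecast of 38.0 kcal/mol for the barrier in electronic energy above the minimum at the reactant end of the path at ωB97M-V/def2-TZVP//B3LYP-D3(BJ)/def2-SVP in the gas phase lies 37.3 kcal/mol under the calculated value.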